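Which bonds have to be made and broken in `Clc1cccc([C:2]#[N+:7][O-:5])c1.FC(F)(F)[C:9]#[C:3]C(F)(F)F>>FC(F)(F)[c:9]1[c:2](-c2cccc(Cl)c2)[n:7][o:5][c:3]1C(F)(F)F`, and what stands on each side of this step?

C2-C9 and O5-C3 are the two new bonds, and no bond is drawn as broken outright; what is lost is the triple bond of C2-N7 and the triple bond of C9-C3, each of which ends as a bond of the new ring.

The step drawn here, read from left to right, is a 1,3-dipolar cycloaddition of a nitrile oxide to an alkyne.

On the left stand two separate molecules. The nitrile oxide is `[O-:5][N+:7]#[C:2]c1cccc(Cl)c1`. Its chain runs from C2 through N7 to O5, with a formal positive charge on N7 and a formal negative charge on O5. C2 carries a benzene ring, and that ring bears a chlorine atom in the meta position to C2.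

The alkyne is `FC(F)(F)[C:9]#[C:3]C(F)(F)F`. Its two triple-bonded carbons are C9 and C3, and each of them carries a trifluoromethyl group, so the two ends of the alkyne are drawn alike. The two carbons bear no hydrogen.

On the right stands a single molecule, `FC(F)(F)[c:3]1[o:5][n:7][c:2](-c2cccc(Cl)c2)[c:9]1C(F)(F)F`, which holds all the atoms of both partners. Its new ring has five members: three carbons, one nitrogen and one oxygen, with N7 and O5 as neighbours. The product as drawn has no formal charges. The chlorophenyl ring on C2 lies beside the trifluoromethyl group on C9, and the second trifluoromethyl group stands on C3, the ring carbon joined to oxygen.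

The two levels differ in how the energy is computed, not in the structures: the geometries are those of B3LYP-D3(BJ)/def2-SVP; all energies are electronic energies in the gas phase; a reaction energy is the difference between the separate, relaxed molecules of the two sides.

The reaction energy of this step is -84.7 kcal/mol at B3LYP-D3(BJ)/def2-SVP, -76.7 kcal/mol at B3LYP-D3(BJ)/def2-TZVP; that is a shift of +8.0 kcal/mol.

Over 373 counted steps of this class, the same change of level shifts the reaction energy by +6.4 kcal/mol in the median, by +5.4 kcal/mol to +7.6 kcal/mol in eight of ten; this step, one of those counted, lies over that span.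

Given a further step of the class, the class's rule gives that step's reaction energy at B3LYP-D3(BJ)/def2-TZVP as the one at B3LYP-D3(BJ)/def2-SVP plus 6.4 kcal/mol, with a margin of 1.2 kcal/mol, as far as that span reaches from the median; it is the shift's spread that the margin measures: how near either level comes to the true value is another matter.

For this step the rule yields -84.7 kcal/mol plus 6.4 kcal/mol, that is -78.3 kcal/mol; the value computed at B3LYP-D3(BJ)/def2-TZVP is -76.7 kcal/mol, a gap of 1.6 kcal/mol, outside the margin; the rule aside, 8.0 kcal/mol separates the value at B3LYP-D3(BJ)/def2-SVP from the value at B3LYP-D3(BJ)/def2-TZVP. For steps of this kind the more reliable ωB97M-V/def2-TZVP puts the reaction energy about 10 kcal/mol lower than B3LYP-D3(BJ)/def2-TZVP does, which would make it about -87 kcal/mol for this step.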